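The forecaster's opening thought went to the sulfur atom and the far end of the alkyne in `CC(C)[S:5][O:4][CH2:1][C:8]#[C:7]c1ccccc1>>CC(C)[S@@:5](=[O:4])[C:7](c1ccccc1)=[C:8]=[CH2:1]`. On the left of the arrow, S5 carries the isopropyl group and is joined to O4. O4 is joined to the methylene carbon C1, and C1 to the alkyne carbon C8, whose triple bond runs to C7, the carbon that bears the phenyl ring. On the right, S5 is bonded to C7 and doubly bonded to O4, while C7, C8 and C1 make up an allene. C7-S5 forms and C1-O4 breaks. C8-C1 rises to a double bond, and C7-C8 drops from a triple to a double bond.

The step drawn here, read from left to right, is a [2,3]-sigmatropic rearrangement of a propargylic sulfenate to an allenyl sulfoxide.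

The forecaster reasoned that S5 would reach across a five-membered cyclic arrangement to C7 as C1-O4 let go. It reasoned that the isopropyl group would make the sulfur lone pair a better nucleophile toward C7. It expected the phenyl group to stabilise the partial radical or cationic character developing at C7. The forecaster judged that a shift of this kind should be facile. The forecaster argued that the new sulfur-oxygen double bond and the conjugated allene would make the step clearly exothermic. It concluded that the transition state should therefore be early. It expected C1-O4 to be moderately stretched at that point. It expected C7-S5 to be still long there, well beyond its final single-bond length.

Turning to the calculation, the path has a single stage, and along the path C7-S5 and C1-O4 change together.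

The bond that breaks opens the path with C1-O4 measuring 1.43 Å at the reactant end of the path. The optimised saddle point then has C1-O4 measuring 1.84 Å at the transition state. The forecast of 1.95 Å for C1-O4 turned out 0.11 Å too long, which counts as a hit.

The bond that forms is the second question. The path closes with C7-S5 measuring 1.86 Å at the product end of the path, and the computed geometry of the saddle point has C7-S5 measuring 2.27 Å at the transition state. The forecast of 2.45 Å for C7-S5 turned out 0.18 Å too long.

For how far each bond has travelled, by bond order is meant the Wiberg bond order in the IAO basis, by charge the IAO charge, at B3LYP-D3(BJ)/def2-SVP. The saddle point carries a C7-S5 bond order of 0.41 at the transition state and a C1-O4 bond order of 0.51. Around the ring it also has a C8-C1 bond order of 1.40, an O4-S5 bond order of 1.10 and a C7-C8 bond order of 2.22. Sulfur shows 0.29 e on S5 at the reactant end of the path, set against 0.65 e on S5 at the transition state. For oxygen the pair is -0.50 e on O4 at the reactant end of the path and -0.64 e on O4 at the transition state. In the calculation, C7-S5 has covered 52% of the way to its product bond order, and C1-O4 has covered 46% of the way to its product bond order. On average the two forming and breaking bonds stand at 49% of their change in bond order.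

Now the look of the saddle point. The blind forecast that the transition state would be early does not hold: this is a central transition state.

Energies remain. Energies are given in electronic energy at ωB97M-V/def2-TZVP//B3LYP-D3(BJ)/def2-SVP in the gas phase and a barrier is counted from the reactant at its lowest located minimum, unless something else is named. Between the two ends of the path lies a reaction energy of -2.2 kcal/mol between the reactant and the product, each at its lowest located minimum, in electronic energy at ωB97M-V/def2-TZVP//B3LYP-D3(BJ)/def2-SVP in the gas phase. At this level, the step is less exothermic than the forecaster expected.

The surrounding medium comes next. At B3LYP-D3(BJ)/def2-SVP, in electronic energy, the SMD (solvation model based on density) continuum model of acetonitrile in place of the gas phase moves the barrier, counted from the reactant at its lowest located minimum, by 0.3 kcal/mol: the two values count as about the same. For the other solvent, at B3LYP-D3(BJ)/def2-SVP, in electronic energy, the SMD (solvation model based on density) continuum model of toluene in place of the gas phase moves the barrier, counted from the reactant at its lowest located minimum, by 0.7 kcal/mol: the two values count as about the same.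

The height of the saddle point is the last question. In the calculation, the barrier in electronic energy above the reactant at its lowest located minimum in the gas phase, always with the saddle point and the minima on both sides as optimised at B3LYP-D3(BJ)/def2-SVP, comes to 21.7 kcal/mol at B3LYP-D3(BJ)/def2-SVP, 20.4 kcal/mol at B3LYP-D3(BJ)/6-31G(d), 17.2 kcal/mol at B3LYP-D3(BJ)/def2-TZVP, 27.7 kcal/mol at M06-2X/6-31G(d) and 22.6 kcal/mol at ωB97M-V/def2-TZVP. The blind forecast of 16.0 kcal/mol for the barrier in electronic energy above the reactant at its lowest located minimum at ωB97M-V/def2-TZVP//B3LYP-D3(BJ)/def2-SVP in the gas phase turned out 6.6 kcal/mol too low.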